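We put the step on the board: `Fc1ccccc1[C:1]#[N+:2][S-:8].[CH:4]#[CH:9]>>Fc1ccccc1-[c:1]1[n:2][s:8][cH:9][cH:4]1`. At first sight the forecaster thought that a linear three-atom unit should add across a triple bond and that the closure should release a great deal of energy. The step drawn here, read from left to right, is a 1,3-dipolar cycloaddition of a nitrile sulfide to an alkyne. Partner A is `Fc1ccccc1[C:1]#[N+:2][S-:8]`, which bears C1, N2 and S8, and partner B is `[CH:4]#[CH:9]`, which bears C4 and C9.

Let us read the drawing slowly. The fluorophenyl ring stands on C1, N2 sits between C1 and S8, and C4 and C9 share the triple bond. Two bonds form, C1-C4 and S8-C9. The product is a five-membered ring that carries the fluorophenyl group.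

Now we follow the forecaster a little further, with only these structures in view. The forecaster reasoned that partner A was a high-energy species with a weak sulfur-nitrogen linkage, and that the closed ring would gain stabilisation. A strongly exothermic step of this kind should reach its transition state early on the path, with both new bonds still long. The two new bonds would differ in length. The forecaster argued that sulfur was large and soft with diffuse orbitals. Overlap between S8 and C9 was therefore expected to begin at a longer distance than the carbon-carbon contact. S8-C9 should then stand longer than C1-C4 at the transition state. The height of the barrier would depend on two opposing things. The forecaster reasoned that an unactivated partner B should keep the barrier up, and that a reactive partner A and a stable product should bring it down.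

With those thoughts on the left of the board, we turn to the calculation and go to the saddle point itself. There we find a single imaginary frequency of 390i cm-1. The path runs in one stage. We draw arrows on the two contacts for this motion, and C1-C4 makes up 77% of the stretching of the two forming bonds in the imaginary mode, while S8-C9 makes up 23% of the stretching of the two forming bonds in the imaginary mode.

The distances come next, one contact at a time. The optimised structure has C1-C4 at 2.27 Å at the transition state. The forecast of 2.25 Å for C1-C4 came out 0.02 Å too short, which counts as a hit. Now we measure the sulfur contact, which comes to S8-C9 at 2.76 Å. The forecast of 2.55 Å for S8-C9 came out 0.21 Å too short. For comparison we write the closed ring beside them, with C1-C4 at 1.44 Å at the product end of the path and S8-C9 at 1.72 Å.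

How far have the bonds come at the saddle point? Charges are IAO charges and bond orders are Wiberg bond orders in the IAO basis, at B3LYP-D3(BJ)/def2-SVP. The new contacts carry a bond order of 0.24 for C1-C4 at the transition state and a bond order of 0.23 for S8-C9. The bonds that the partners bring along stand at a bond order of 2.14 for C1-N2 and a bond order of 2.69 for C4-C9. C1-C4 has made 20% of its change in bond order, and S8-C9 has made 18% of its change in bond order. On average the two forming bonds stand at 19% of their change in bond order. We also note a synchronicity of 0.95 at the transition state, and at the transition state, C1-C4 and S8-C9 are about equally far along. The blind forecast that the transition state would be early holds: this is an early transition state.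

Which pair of frontier orbitals stands closer? Partner A brings the HOMO of partner A at -5.8 eV at B3LYP-D3(BJ)/def2-SVP and the LUMO of partner A at -2.1 eV at B3LYP-D3(BJ)/def2-SVP. Partner B brings the HOMO of partner B at -8.0 eV at B3LYP-D3(BJ)/def2-SVP and the LUMO of partner B at 1.0 eV at B3LYP-D3(BJ)/def2-SVP. Across the two molecules, the gap from the HOMO of partner B to the LUMO of partner A at B3LYP-D3(BJ)/def2-SVP, 5.9 eV, is smaller than the gap from the HOMO of partner A to the LUMO of partner B at B3LYP-D3(BJ)/def2-SVP, 6.8 eV.

Before we write any energy on the board, we agree on terms: what follows is electronic energy at ωB97M-V/def2-TZVP on geometries from B3LYP-D3(BJ)/def2-SVP in the gas phase wherever nothing else is named, with each barrier counted from the complex of the two partners. What does it cost to bend the two molecules into their shapes at the saddle point? The electronic distortion energy of partner A at B3LYP-D3(BJ)/def2-SVP in the gas phase, 13.1 kcal/mol, is larger than that of partner B, 5.6 kcal/mol. Once bent, the pair has an electronic interaction energy of -12.0 kcal/mol between the two distorted partners at the transition state at B3LYP-D3(BJ)/def2-SVP in the gas phase. The 13.1 kcal/mol of electronic energy to distort partner A, the 5.6 kcal/mol of electronic energy to distort partner B and the electronic interaction energy of -12.0 kcal/mol between them add up to the barrier of 6.7 kcal/mol in electronic energy above the separated molecules at B3LYP-D3(BJ)/def2-SVP in the gas phase.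

We then step back to the whole path, where the calculation gives a reaction energy in electronic energy between the minima at the two ends of the path at ωB97M-V/def2-TZVP//B3LYP-D3(BJ)/def2-SVP in the gas phase that comes to -82.0 kcal/mol. That leaves the height of the climb, and for it we write down a barrier in electronic energy above the complex of the two partners at ωB97M-V/def2-TZVP//B3LYP-D3(BJ)/def2-SVP in the gas phase that comes to 15.1 kcal/mol. The blind forecast of 11.5 kcal/mol for the barrier in electronic energy above the complex of the two partners at ωB97M-V/def2-TZVP//B3LYP-D3(BJ)/def2-SVP in the gas phase came out 3.6 kcal/mol too low.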